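`[H]/[N:8]=[CH:1]/[CH:4]=[C:9](\C)N.C=[CH2:7]`

A methyl group and an amino group sit on C9, one end of the chain in `[H]/[N:8]=[CH:1]/[CH:4]=[C:9](\C)N`, while N8 at the other end is an imine nitrogen bearing a single hydrogen. C1 and C4 lie between these two ends, and each carries one hydrogen. The second molecule is ethene, `C=C`, and the reaction as drawn is `[H]/[N:8]=[CH:1]/[CH:4]=[C:9](\C)N.C=[CH2:7]>>C=[CH:7][C:9](C)(N)/[CH:4]=[CH:1]\[NH2:8]`. In this step, as in every member of its class, a carbon-carbon bond forms, a hydrogen-nitrogen bond forms, a carbon-hydrogen bond breaks, a carbon-carbon single bond becomes a double bond, a carbon-carbon double bond becomes a single bond and a carbon-nitrogen double bond becomes a single bond; the members are steps that start from two molecules, all from a public data set and recomputed here. In the steps of one class the same bonds change and the same ones share an atom; the members have at most 9 non-hydrogen atoms. The chain is drawn with a double bond at each end and a single bond in the middle. C7 is one of the two methylene carbons of ethene, and H7 is one of its two hydrogens. C9-C7 forms, joining the carbon that bears the methyl and amino groups to ethene. C7-H7 breaks and N8-H7 forms, which carries H7 from carbon to nitrogen. Within the chain, N8-C1 drops to a single bond, C9-C4 drops to a single bond, and C4-C1 rises to a double bond. At the saddle point the reacting atoms C9, C7, H7, N8, C1 and C4 form a ring of six atoms. In the product, `C=[CH:7][C:9](C)(N)/[CH:4]=[CH:1]\[NH2:8]`, C9 bears the methyl group, the amino group, C4 and C7, with C7 now part of a vinyl group, and N8 is an amino nitrogen with two hydrogens. Electronic energies in the gas phase, barriers from the separated molecules; both levels on geometries from B3LYP-D3(BJ)/def2-SVP. From B3LYP/def2-SVP to B3LYP-D3(BJ)/def2-SVP this step's barrier goes from 42.6 kcal/mol to 35.6 kcal/mol: by -7.0 kcal/mol. The 51 steps of its class computed alike show -6.1 kcal/mol in the median for that change, eight of ten between -7.5 kcal/mol and -5.0 kcal/mol: this step lies inside that span. For a next step computed alike expect the barrier at B3LYP-D3(BJ)/def2-SVP within 1.4 kcal/mol of its barrier at B3LYP/def2-SVP plus the class's median: eight of ten or more of the counted steps lay inside. Taken as it is, this step's barrier at B3LYP/def2-SVP misses the one at B3LYP-D3(BJ)/def2-SVP by 7.0 kcal/mol; with the median added it reads 36.5 kcal/mol and misses by 0.9 kcal/mol: within the allowance. This step is itself among the 51 steps counted.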